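`[CH:6]#[CH:2].C1CC(O[BH:7]OC2CCC2)C1`

Start with what sits on the reacting atoms. Boron B7 carries H7 and two oxygens, and each oxygen bears a cyclobutyl ring. C6 and C2 are the two carbons of acetylene, joined by a triple bond, and each bears one hydrogen. Here is the step as drawn: `[CH:6]#[CH:2].C1CC(O[BH:7]OC2CCC2)C1>>C1CC(O[B:7](OC2CCC2)[CH:6]=[CH2:2])C1`. As drawn, from left to right, this step is a hydroboration of an alkyne by a free monomeric borane, boron and hydrogen adding to one side over four centres. You can read the changes straight off the drawing: C6-B7 forms, C2-H7 forms, and B7-H7 breaks.

What would you expect from the structures alone? The forecaster reasoned that each oxygen lone pair donates into the empty p orbital of boron and blunts its electrophilicity. It reasoned that this deactivation should raise the barrier against a borane with hydrocarbon substituents. The forecaster judged that acetylene would be somewhat less reactive toward electrophiles than an alkene. The forecaster assumed that the cyclobutyl groups would have no electronic effect of note. The forecaster expected the exchange of B7-H7 and a pi bond for C6-B7 and C2-H7 to be exothermic. It thought the alkoxy groups would still donate to boron in the product.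

How high does the step climb, then? Fix the convention: energies are given in electronic energy at ωB97M-V/def2-TZVP//B3LYP-D3(BJ)/def2-SVP in the gas phase, unless something else is named, and a barrier is counted from the separated molecules. The calculation arrives at a 34.5 kcal/mol barrier in electronic energy above the separated molecules at ωB97M-V/def2-TZVP//B3LYP-D3(BJ)/def2-SVP in the gas phase. On the height of this barrier, the blind forecast of 26.0 kcal/mol for the barrier in electronic energy above the separated molecules at ωB97M-V/def2-TZVP//B3LYP-D3(BJ)/def2-SVP in the gas phase was 8.5 kcal/mol too low.

From where else can you count? The two partners can form a complex, and from that minimum the calculation reaches a 37.0 kcal/mol barrier in electronic energy above the complex of the two partners at ωB97M-V/def2-TZVP//B3LYP-D3(BJ)/def2-SVP in the gas phase. How far apart do the two zeros lie? Take the method of the geometries for that question. Counted from the complex of the two partners the barrier in electronic energy at B3LYP-D3(BJ)/def2-SVP in the gas phase is 4.2 kcal/mol higher than counted from the separated molecules. Keep basis-set superposition in mind: with a double-zeta basis, partners that sit close use each other's basis functions, so the complex and the saddle point both come out a few kcal/mol too low relative to the separated molecules.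

Now hold the geometries and change the method. On the geometries optimised at B3LYP-D3(BJ)/def2-SVP, the saddle point's and those of the minima on both sides, the barrier in electronic energy above the separated molecules in the gas phase comes to 31.5 kcal/mol at B3LYP-D3(BJ)/def2-SVP, 34.2 kcal/mol at M06-2X/6-311+G(d,p), 31.6 kcal/mol at M06-2X/6-31G(d), 29.8 kcal/mol at ωB97X-D/def2-SVP and 34.5 kcal/mol at ωB97M-V/def2-TZVP. What does each change come to? In electronic energy in the gas phase, the change from B3LYP-D3(BJ)/def2-SVP to M06-2X/6-311+G(d,p)//B3LYP-D3(BJ)/def2-SVP raises the barrier, counted from the separated molecules, by 2.7 kcal/mol. Next, in electronic energy in the gas phase, the change from B3LYP-D3(BJ)/def2-SVP to M06-2X/6-31G(d)//B3LYP-D3(BJ)/def2-SVP moves the barrier, counted from the separated molecules, by 0.1 kcal/mol, which counts as about the same. Then, in electronic energy in the gas phase, the change from B3LYP-D3(BJ)/def2-SVP to ωB97X-D/def2-SVP//B3LYP-D3(BJ)/def2-SVP lowers the barrier, counted from the separated molecules, by 1.7 kcal/mol.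

What about the surrounding medium? Going from the gas phase to the SMD (solvation model based on density) continuum model of acetonitrile at B3LYP-D3(BJ)/def2-SVP, in electronic energy, lowers the barrier, counted from the separated molecules, by 1.3 kcal/mol. Next, going from the gas phase to a conductor-like polarizable continuum model of toluene at B3LYP-D3(BJ)/def2-SVP, in electronic energy, moves the barrier, counted from the separated molecules, by 0.5 kcal/mol, which counts as about the same. Finally, going from the gas phase to the SMD (solvation model based on density) continuum model of toluene at B3LYP-D3(BJ)/def2-SVP, in electronic energy, moves the barrier, counted from the separated molecules, by 0.8 kcal/mol, which counts as about the same.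

Where does the step lead? The separate molecules give a -49.4 kcal/mol reaction energy in electronic energy between the separate, relaxed molecules of the two sides at ωB97M-V/def2-TZVP//B3LYP-D3(BJ)/def2-SVP in the gas phase. The blind forecast of -32.0 kcal/mol for the reaction energy in electronic energy between the separate, relaxed molecules of the two sides at ωB97M-V/def2-TZVP//B3LYP-D3(BJ)/def2-SVP in the gas phase was 17.4 kcal/mol too high. The two ends of the path give a -46.9 kcal/mol reaction energy in electronic energy between the minima at the two ends of the path at ωB97M-V/def2-TZVP//B3LYP-D3(BJ)/def2-SVP in the gas phase. The same ends also show a -49.4 kcal/mol reaction energy in electronic energy between the minima at the two ends of the path at B3LYP-D3(BJ)/def2-SVP in the gas phase.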